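In `C1CO[B:9]([CH2:1][CH:6]=[CH2:3])O1.FC(F)C[CH:4]=[O:2]>>FC(F)C[C@@H:4]([CH2:3][CH:6]=[CH2:1])[O:2][B:9]1OCCO1`, which bonds have to be made and broken, and how high is the barrier of this step?

C3-C4 and B9-O2 have to be made, and C1-B9 has to be broken. The step drawn here, read from left to right, is an allylboration of an aldehyde. The boron compound, `[CH2:3]=[CH:6][CH2:1][B:9]1OCCO1`, has B9 in a five-membered ring with two oxygens and two carbons. B9 also carries an allyl group: C1 is the methylene end bonded to boron, C6 is the middle carbon, and C3 is the other methylene end, joined to C6 by the double bond. The aldehyde, `[O:2]=[CH:4]CC(F)F`, has its carbonyl group at C4 and O2, and C4 bears one hydrogen and a chain of a methylene and a difluoromethyl group. C3-C6 drops to a single bond, C6-C1 rises to a double bond, and O2-C4 drops to a single bond. At the saddle point, C1, C6, C3, C4, O2 and B9 form a ring of six atoms, in the boat shape. In the product, `[CH2:1]=[CH:6][CH2:3][C@H:4](CC(F)F)[O:2][B:9]1OCCO1`, C4 is a stereocentre carrying hydrogen, the chain, O2 and C3, and O2 links C4 to B9.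

A solvent model enters by single points alone, on the geometries optimised in the gas phase; as its zero a barrier has the separated molecules; every barrier here is an electronic energy at B3LYP-D3(BJ)/def2-SVP. The barrier of this step is 5.5 kcal/mol in the gas phase, 6.9 kcal/mol in a conductor-like polarizable continuum model of toluene: the change of medium shifts the barrier by +1.4 kcal/mol. Across the 56 steps counted in this class, eight of ten shifts lie from +0.4 kcal/mol to +1.3 kcal/mol, around a median of +0.7 kcal/mol; this step is one of the counted; it lies above that span. As for a further step of this class, the barrier in the conductor-like model of toluene is estimated as the one in the gas phase plus 0.7 kcal/mol; the margin that goes with the estimate is 0.6 kcal/mol (so far does the span reach from its median); the margin is on the shift alone, not on how true the continuum model is; the margin of this class is larger than half of its median shift (0.6 kcal/mol against 0.7 kcal/mol): in eight of ten counted steps the barrier shifts the same way, by +0.4 kcal/mol at one end and +1.3 kcal/mol at the other. Taking this step as the case, 5.5 kcal/mol plus 0.7 kcal/mol is 6.2 kcal/mol; in the conductor-like model of toluene the calculation finds 6.9 kcal/mol, and that leaves 0.7 kcal/mol, outside the margin; without the 0.7 kcal/mol of the rule the gap is 1.4 kcal/mol.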